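`Fc1c(F)c(F)c([C:3]#[N+:2][S-:6])c(F)c1F.C[C:8]#[C:5]Br`

Bonds to make: C3-C5 and S6-C8, in this reaction: `Fc1c(F)c(F)c([C:3]#[N+:2][S-:6])c(F)c1F.C[C:8]#[C:5]Br>>C[c:8]1[s:6][n:2][c:3](-c2c(F)c(F)c(F)c(F)c2F)[c:5]1Br`. As drawn, from left to right, this step is a 1,3-dipolar cycloaddition of a nitrile sulfide to an alkyne.

One partner is the nitrile sulfide. C3 bears a pentafluorophenyl ring, a benzene ring with fluorine on each of its five free positions, and C3 is triply bonded to N2. N2 is singly bonded to S6, a terminal sulfur with nothing else attached. The drawing puts a formal plus charge on N2 and a formal minus charge on S6.

The other partner is bromopropyne, a short alkyne with a different group on each end of its triple bond: C5 bears bromine and C8 bears a methyl group.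

The right side has a single molecule, a neutral five-membered ring whose ring atoms are S6, N2, C3, C5 and C8. The new bond C3-C5 joins the aryl-bearing carbon of the nitrile sulfide to the bromine-bearing alkyne carbon. The new bond S6-C8 joins the terminal sulfur to the methyl-bearing alkyne carbon.

Nothing comes apart in the drawing: every pair of atoms bonded on the left is still bonded on the right. C3-N2 and C5-C8, each triple on the left, are ring bonds on the right. The formal charges of N2 and S6 are gone from the product.

Reaction energies are differences between the separate, relaxed molecules of the two sides; all energies are electronic energies in the gas phase; the two levels differ in how the energy is computed, not in the structures: the geometries are those of B3LYP-D3(BJ)/def2-SVP. For this step the calculation gives a reaction energy of -84.9 kcal/mol at M06-2X/def2-TZVP and of -93.4 kcal/mol at ωB97M-V/def2-TZVP; the shift is -8.5 kcal/mol. Over 396 counted steps of this class, the same change of level shifts the reaction energy by -6.8 kcal/mol in the median, by -7.8 kcal/mol to -5.9 kcal/mol in eight of ten; this step is among those counted and lies under that span. For a further step of this class, the class's rule gives that step's reaction energy at ωB97M-V/def2-TZVP as the one at M06-2X/def2-TZVP less 6.8 kcal/mol, allowing 1.0 kcal/mol, that span's farthest reach from its median; such a margin covers the move from one level to the other and says nothing of the error left at the second. This step by the rule: -84.9 kcal/mol less 6.8 kcal/mol comes to -91.7 kcal/mol; at ωB97M-V/def2-TZVP the calculation gives -93.4 kcal/mol; the two values lie 1.7 kcal/mol apart, outside the margin.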